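In `c1ccc([N+:2](=[CH2:8])[O-:1])cc1` a phenyl group sits on N2, O1 carries the negative formal charge, N2 carries the positive one, and C8 is a methylene end with no substituent. In `N#CC[C:4]#[CH:7]` C7 is the terminal alkyne carbon and bears its hydrogen, while C4 carries a cyanomethyl group. The whole change as drawn is `c1ccc([N+:2](=[CH2:8])[O-:1])cc1.N#CC[C:4]#[CH:7]>>N#CC[C:4]1=[CH:7][O:1][N:2](c2ccccc2)[CH2:8]1`. As drawn, from left to right, this step is a 1,3-dipolar cycloaddition of a nitrone to an alkyne. Two bonds form, C8-C4 and O1-C7, and they close a ring of five atoms: C4, C7, O1, N2 and C8. C8-N2 drops to a single bond, and C4-C7 goes from a triple to a double bond. The phenyl group stays on N2 and the cyanomethyl group stays on C4.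

How high should the barrier be? The forecaster reasoned that the unsubstituted C8 should reach C4 without much penalty. The forecaster judged the alkyne to be an ordinary terminal one with only a weak inductive pull from the cyano group. The forecaster expected the phenyl group to lose its charge delocalisation at the saturated nitrogen, which would raise the barrier a little, but was mistaken in this premise, as the nitrone's formal charges cannot spread into a phenyl group on the central nitrogen. It reasoned that distorting the linear alkyne would cost energy at the transition state. The forecaster reasoned that exchanging two pi bonds for two new single bonds would be favourable. It expected closing the ring and losing the nitrone conjugation to give back part of that gain.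

The setting, unless another is named: electronic energy, ωB97M-V/def2-TZVP//B3LYP-D3(BJ)/def2-SVP, the gas phase, with a barrier measured from the separated molecules. The calculation gives a barrier of 9.1 kcal/mol in electronic energy above the separated molecules at ωB97M-V/def2-TZVP//B3LYP-D3(BJ)/def2-SVP in the gas phase. As to the height of the climb, the blind forecast of 17.0 kcal/mol for the barrier in electronic energy above the separated molecules at ωB97M-V/def2-TZVP//B3LYP-D3(BJ)/def2-SVP in the gas phase came out 7.9 kcal/mol too high.

Each value that comes next belongs to the same saddle point and the same separated molecules; only the kind of energy changes. Zero-point energy enters next, and the climb stands at a barrier of 10.3 kcal/mol in electronic energy with zero-point energy above the separated molecules at ωB97M-V/def2-TZVP//B3LYP-D3(BJ)/def2-SVP in the gas phase. The enthalpy of activation is the enthalpy difference between the saddle point and the separated molecules: electronic energy plus zero-point energy, thermal energy of vibration, rotation and translation, and the pressure-volume term. Enthalpy yields a barrier of 9.9 kcal/mol in enthalpy above the separated molecules at ωB97M-V/def2-TZVP//B3LYP-D3(BJ)/def2-SVP in the gas phase. The step to free energy brings a barrier of 22.2 kcal/mol in free energy (harmonic, 1 atm) above the separated molecules at ωB97M-V/def2-TZVP//B3LYP-D3(BJ)/def2-SVP in the gas phase. Treating the low modes after Grimme brings a barrier of 23.5 kcal/mol in free energy (low modes after Grimme, 1 atm) above the separated molecules at ωB97M-V/def2-TZVP//B3LYP-D3(BJ)/def2-SVP in the gas phase. The standard state comes next, and the harmonic treatment now stands at a barrier of 20.3 kcal/mol in free energy (harmonic, 1 M) above the separated molecules at ωB97M-V/def2-TZVP//B3LYP-D3(BJ)/def2-SVP in the gas phase. With the low modes after Grimme, the climb stands at a barrier of 21.7 kcal/mol in free energy (low modes after Grimme, 1 M) above the separated molecules at ωB97M-V/def2-TZVP//B3LYP-D3(BJ)/def2-SVP in the gas phase.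

The remaining question is where the step leads. The step has a reaction energy of -46.3 kcal/mol in electronic energy between the minima at the two ends of the path at B3LYP-D3(BJ)/def2-SVP in the gas phase. The path shows a reaction energy of -46.9 kcal/mol in electronic energy between the minima at the two ends of the path at ωB97M-V/def2-TZVP//B3LYP-D3(BJ)/def2-SVP in the gas phase. The molecules show a reaction energy of -55.2 kcal/mol in electronic energy between the separate, relaxed molecules of the two sides at ωB97M-V/def2-TZVP//B3LYP-D3(BJ)/def2-SVP in the gas phase. The blind forecast of -33.0 kcal/mol for the reaction energy in electronic energy between the separate, relaxed molecules of the two sides at ωB97M-V/def2-TZVP//B3LYP-D3(BJ)/def2-SVP in the gas phase came out 22.2 kcal/mol too high.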